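Look at the bonds in `C[Si](C)(C)[CH:1]=[N+:2]=[N-:3].C[C:7]#[C:6]C=O>>C[Si](C)(C)[C@@H:1]1[N:2]=[N:3][C:6](C=O)=[C:7]1C`: which ones have to be made, and which broken? Two bonds form, C1-C7 and N3-C6. C1, the carbon that carries the trimethylsilyl group, joins C7, the alkyne carbon with the methyl group. N3, the end nitrogen, joins C6, the alkyne carbon with the aldehyde group. Does anything break outright? As drawn, nothing does. C1-N2 drops to a single bond, and C7-C6, a triple bond on the left, stands as a double bond on the right. The formal charges on N2 and N3 are gone in the product, which has a ring of five atoms. The step drawn here, read from left to right, is a 1,3-dipolar cycloaddition of a diazo compound to an alkyne. At the saddle point the reacting atoms form a ring of five atoms.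

Where does that saddle point come from? It and the minima on both sides were optimised at B3LYP-D3(BJ)/def2-SVP, and every other level you meet here is a single point on those geometries. That leaves two questions for you. How high is the barrier at each level? And how far does each number stand from the one at the geometry's own level?

For a start, energies are given in electronic energy at B3LYP-D3(BJ)/def2-SVP in the gas phase and a barrier is counted from the separated molecules, unless something else is named. The calculation finds a 9.1 kcal/mol barrier at B3LYP-D3(BJ)/def2-SVP in the gas phase, in electronic energy, above the separated molecules. Stay on the same basis set for a moment, and you meet a 19.2 kcal/mol barrier at B3LYP/def2-SVP//B3LYP-D3(BJ)/def2-SVP in the gas phase, in electronic energy, above the separated molecules. The remaining three single points share one basis set. The first of them comes to a 10.7 kcal/mol barrier at PBE0-D3(BJ)/def2-TZVP//B3LYP-D3(BJ)/def2-SVP in the gas phase, in electronic energy, above the separated molecules. The second gives a 15.0 kcal/mol barrier at ωB97M-V/def2-TZVP//B3LYP-D3(BJ)/def2-SVP in the gas phase, in electronic energy, above the separated molecules. The third gives a 16.1 kcal/mol barrier at ωB97X-D/def2-TZVP//B3LYP-D3(BJ)/def2-SVP in the gas phase, in electronic energy, above the separated molecules.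

Now the two ends of the step. What separates the starting molecules from the ring? Your reference is a reaction energy of -59.5 kcal/mol at B3LYP-D3(BJ)/def2-SVP in the gas phase, in electronic energy, between the separate, relaxed molecules of the two sides. Beside it stands a reaction energy of -49.3 kcal/mol at B3LYP/def2-SVP//B3LYP-D3(BJ)/def2-SVP in the gas phase, in electronic energy, between the separate, relaxed molecules of the two sides. The next single point brings a reaction energy of -63.3 kcal/mol at PBE0-D3(BJ)/def2-TZVP//B3LYP-D3(BJ)/def2-SVP in the gas phase, in electronic energy, between the separate, relaxed molecules of the two sides. After that you read a reaction energy of -60.6 kcal/mol at ωB97M-V/def2-TZVP//B3LYP-D3(BJ)/def2-SVP in the gas phase, in electronic energy, between the separate, relaxed molecules of the two sides. The last entry is a reaction energy of -58.6 kcal/mol at ωB97X-D/def2-TZVP//B3LYP-D3(BJ)/def2-SVP in the gas phase, in electronic energy, between the separate, relaxed molecules of the two sides.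

Back to the barrier, then, and to the second question. Take the dispersion term by itself: at B3LYP-D3(BJ)/def2-SVP, in electronic energy, the D3(BJ) dispersion term lowers the barrier, counted from the separated molecules, by 10.1 kcal/mol. Now the three single points, in the same order as before. For the first of them, set against B3LYP-D3(BJ)/def2-SVP, PBE0-D3(BJ)/def2-TZVP//B3LYP-D3(BJ)/def2-SVP raises the barrier, counted from the separated molecules, by 1.6 kcal/mol; both barriers are in electronic energy in the gas phase. For the second, set against B3LYP-D3(BJ)/def2-SVP, ωB97M-V/def2-TZVP//B3LYP-D3(BJ)/def2-SVP raises the barrier, counted from the separated molecules, by 5.9 kcal/mol; both barriers are in electronic energy in the gas phase. And for the third, set against B3LYP-D3(BJ)/def2-SVP, ωB97X-D/def2-TZVP//B3LYP-D3(BJ)/def2-SVP raises the barrier, counted from the separated molecules, by 7.0 kcal/mol; both barriers are in electronic energy in the gas phase.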